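The bonds to be made in `CC(=O)/[CH:8]=[N+:4](/C)[O-:5].COB(OC)[C:6]#[CH:1]>>COB(OC)[C:6]1=[CH:1][C@@H:8](C(C)=O)[N:4](C)[O:5]1` are C8-C1 and O5-C6. As drawn, from left to right, this step is a 1,3-dipolar cycloaddition of a nitrone to an alkyne. The nitrone `CC(=O)/[CH:8]=[N+:4](/C)[O-:5]` brings three of the reacting atoms: C8, N4 and O5. C8 carries a hydrogen and an acetyl group, N4 carries a methyl group and a formal positive charge, and O5 carries a formal negative charge. The alkyne `COB(OC)[C:6]#[CH:1]` brings the other two: C1, which carries a hydrogen, and C6, which carries the boron atom with its two methoxy groups. In the drawing of the reactants, C8-N4 is a double bond and C1-C6 a triple bond. Going to the product `COB(OC)[C:6]1=[CH:1][C@@H:8](C(C)=O)[N:4](C)[O:5]1`, C8-N4 drops to a single bond and C1-C6 becomes a double bond. N4-O5 is drawn as a single bond on both sides. The product holds a five-membered ring. That ring runs from O5 through C6, C1, C8 and N4 back to O5, with the boron atom on C6 and the acetyl group on C8, which is now a stereocentre. The drawing leaves open how high the path climbs, where its summit lies and how the two new bonds share out the change.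

Energies and bond orders now enter. Unless the sentence names something else, read every energy as electronic energy at B3LYP-D3(BJ)/def2-SVP in the gas phase and every barrier as measured from the complex of the two partners. In what follows, bond orders are Wiberg bond orders in the IAO basis. The atoms to look at are C8 with C1, and O5 with C6. Once 4% of the stretch of the path in which the bonds change lies behind, the electronic energy at B3LYP-D3(BJ)/def2-SVP in the gas phase has come to 7.2 kcal/mol above the complex of the two partners; C8-C1 measures 2.53 Å (bond order 0.08), O5-C6 measures 2.56 Å (0.06).

Where does the transition state lie? The transition state lies at 36% of the stretch of the path in which the bonds change. How high does the path climb to reach it? The climb amounts to a barrier of 16.4 kcal/mol in electronic energy above the complex of the two partners at B3LYP-D3(BJ)/def2-SVP in the gas phase. On the same geometry, the climb comes out as a barrier of 18.9 kcal/mol in electronic energy above the complex of the two partners at ωB97M-V/def2-TZVP//B3LYP-D3(BJ)/def2-SVP in the gas phase.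

Do the two new bonds change together, or one after the other? Along the path C8-C1 changes before O5-C6. C8-C1 is half changed at 39% of the stretch of the path in which the bonds change, and O5-C6 is half changed at 63% of that stretch. Which of the two has come further at the saddle point? At the transition state, C8-C1 is further along than O5-C6. And how far have the forming bonds come there on average? Early or late is judged here by the bond orders: on average the two forming bonds have come 34% of their way at the transition state (early under 40%, late over 60%), which makes it early; the place on the way, in per cent of the stretch, is a second measure. The path runs in one stage.

Beyond the transition state, the pairs to look at are again C8 with C1 and O5 with C6. Once 74% of the stretch of the path in which the bonds change lies behind, the electronic energy at B3LYP-D3(BJ)/def2-SVP in the gas phase has come to 1.8 kcal/mol above the complex of the two partners; C8-C1 measures 1.57 Å (bond order 0.89), O5-C6 measures 1.84 Å (0.66). The path goes on beyond the point at 74% of that stretch: the energy there is still 32.6 kcal/mol above the minimum at the product end of the path. The calculation gives a reaction energy that comes to -30.8 kcal/mol in electronic energy between the minima at the two ends of the path at B3LYP-D3(BJ)/def2-SVP in the gas phase.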